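Which bonds have to be made and broken between the labelled atoms of `C[N@+:5](c1cccc([N+](=O)[O-])c1)([CH2:4][C:3]#[CH:7])[O-:2]>>C[N:5](c1cccc([N+](=O)[O-])c1)[O:2][CH:7]=[C:3]=[CH2:4]`, and what sits at those atoms on each side? The step drawn here, read from left to right, is a [2,3] shift of propargylamine N-oxides to O-allenyl hydroxylamines.

The bond C7-O2 has to be made and the bond C4-N5 has to be broken. The reactant is an amine oxide with a positive formal charge on N5. Four different groups sit on that nitrogen: a methyl group, a benzene ring bearing a nitro group meta to N5, the oxygen O2 with a negative formal charge, and a propargyl group attached through its methylene carbon C4. The drawing gives N5 a defined configuration as a stereocentre. Along the propargyl group, C4 carries two hydrogens and is joined by a single bond to C3, which carries no hydrogen. C3 is joined by a triple bond to C7, the alkyne end, which carries one hydrogen.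

The product is a hydroxylamine in which O2 carries an allenyl group. N5 has three groups, namely the methyl group, the nitrophenyl ring and O2, and it has no formal charge. O2 has no formal charge either and is bonded to N5 and C7. In the product C7-C3 and C3-C4 are both double bonds, and C7, C3 and C4 form an allene. C7 carries O2 and its one hydrogen, and C4 is the methylene end of the allene.

The two levels differ in how the energy is computed, not in the structures: the geometries are those of B3LYP-D3(BJ)/def2-SVP; all energies are electronic energies in the gas phase; by reaction energy is meant the difference between the reactant and the product, each at its lowest located minimum. For this step the calculation gives a reaction energy of -29.8 kcal/mol at B3LYP/def2-SVP and of -26.6 kcal/mol at B3LYP-D3(BJ)/def2-SVP: a shift of +3.2 kcal/mol. Among the 36 steps counted for this class, the median shift is +2.6 kcal/mol and eight of ten fall between +0.5 kcal/mol and +3.1 kcal/mol; this step is among those counted and lies over that span. On a further step of the class, its reaction energy at B3LYP/def2-SVP plus 2.6 kcal/mol stands for the one at B3LYP-D3(BJ)/def2-SVP, give or take 2.1 kcal/mol, as far as that span reaches from the median; such a margin covers the move from one level to the other and says nothing of the error left at the second; 2.1 kcal/mol of margin on a median of 2.6 kcal/mol is more than half: what carries to a further step is the direction of the shift more than its size. This step by the rule: -29.8 kcal/mol plus 2.6 kcal/mol comes to -27.2 kcal/mol, where B3LYP-D3(BJ)/def2-SVP gives -26.6 kcal/mol; the difference, 0.6 kcal/mol, is inside the margin; without the median shift the two values lie 3.2 kcal/mol apart; a step beyond the span's end nearer the median can still lie inside the margin, which is the span's longer side. This step's reaction energy is better taken from ωB97M-V/def2-TZVP, which on the same geometries gives -19.0 kcal/mol.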